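In `C[C:2](=[CH2:8])[C:6](F)=[CH2:1].Fc1c(F)c(F)c(C[CH:5]=[O:3])c(F)c1F>>C[C:2]1=[C:6](F)[CH2:1][C@H:5](Cc2c(F)c(F)c(F)c(F)c2F)[O:3][CH2:8]1`, two bonds have to be made, C1-C5 and C8-O3, and each of them joins one molecule to the other. The other changes are changes of order. C5-O3 drops to a single bond, C1-C6 drops to a single bond, C2-C8 drops to a single bond, and C6-C2 rises to a double bond. The four-carbon chain C8, C2, C6, C1 carries a methyl group on C2 and a fluorine on C6, and the aldehyde carbon C5 bears a methylene group linked to a ring with five fluorines. In the product, C1, C5, O3, C8, C2 and C6 make up a six-membered ring, with the fluorine still on C6 and the methyl group still on C2. The step drawn here, read from left to right, is a hetero-Diels-Alder reaction of a diene with a heterodienophile.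

The saddle point and the minima on both sides were optimised at B3LYP-D3(BJ)/def2-SVP in the gas phase. At that saddle point the reacting atoms form a ring of six atoms, and the transition state is endo. Every other level named below is a single point on those optimised structures. How high is the barrier at the level of the geometry? What does each of the other levels give for the same saddle point? And how far does each number stand from the first?

These questions call for energies. What follows is electronic energy at B3LYP-D3(BJ)/def2-SVP in the gas phase, with each barrier counted from the separated molecules, wherever nothing else is named. For the step as drawn, the calculation gives a 17.1 kcal/mol barrier in electronic energy above the separated molecules at B3LYP-D3(BJ)/def2-SVP in the gas phase. The next single point, with the other basis set, gives a 16.1 kcal/mol barrier in electronic energy above the separated molecules at B3LYP-D3(BJ)/6-31G(d)//B3LYP-D3(BJ)/def2-SVP in the gas phase. Two further single points use these same two basis sets in turn. The first of them yields a 25.6 kcal/mol barrier in electronic energy above the separated molecules at B3LYP/def2-SVP//B3LYP-D3(BJ)/def2-SVP in the gas phase. The second yields a 24.6 kcal/mol barrier in electronic energy above the separated molecules at B3LYP/6-31G(d)//B3LYP-D3(BJ)/def2-SVP in the gas phase. A final single point, with another functional and another basis set, comes to a 24.6 kcal/mol barrier in electronic energy above the separated molecules at M06-2X/def2-TZVP//B3LYP-D3(BJ)/def2-SVP in the gas phase.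

Exchanging the two starting molecules for the product also has its energy at each level. The step has a -29.4 kcal/mol reaction energy in electronic energy between the separate, relaxed molecules of the two sides at B3LYP-D3(BJ)/def2-SVP in the gas phase. With the other basis set, the entry is a -29.4 kcal/mol reaction energy in electronic energy between the separate, relaxed molecules of the two sides at B3LYP-D3(BJ)/6-31G(d)//B3LYP-D3(BJ)/def2-SVP in the gas phase. The first of the two further single points gives a -23.5 kcal/mol reaction energy in electronic energy between the separate, relaxed molecules of the two sides at B3LYP/def2-SVP//B3LYP-D3(BJ)/def2-SVP in the gas phase. The second gives a -23.5 kcal/mol reaction energy in electronic energy between the separate, relaxed molecules of the two sides at B3LYP/6-31G(d)//B3LYP-D3(BJ)/def2-SVP in the gas phase. The final single point yields a -29.8 kcal/mol reaction energy in electronic energy between the separate, relaxed molecules of the two sides at M06-2X/def2-TZVP//B3LYP-D3(BJ)/def2-SVP in the gas phase.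

There remain the shifts of the barrier against the level of the geometry. In electronic energy in the gas phase, the change from B3LYP-D3(BJ)/def2-SVP to B3LYP/def2-SVP//B3LYP-D3(BJ)/def2-SVP raises the barrier, counted from the separated molecules, by 8.5 kcal/mol. Then, in electronic energy in the gas phase, the change from B3LYP-D3(BJ)/def2-SVP to B3LYP/6-31G(d)//B3LYP-D3(BJ)/def2-SVP raises the barrier, counted from the separated molecules, by 7.5 kcal/mol. Finally, in electronic energy in the gas phase, the change from B3LYP-D3(BJ)/def2-SVP to M06-2X/def2-TZVP//B3LYP-D3(BJ)/def2-SVP raises the barrier, counted from the separated molecules, by 7.5 kcal/mol.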